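`C[C:6](=O)[NH:8]/[C:5](O)=[N:7]/N`

Four atoms, C5, N7, C6 and N8, make up the ring in which the bonds change at the saddle point of this step: `C[C:6](=O)[NH:8]/[C:5](O)=[N:7]/N>>[H]/[N:8]=[C:5](\O)[N:7](N)[C:6](C)=O`. A carbon-nitrogen bond forms, a carbon-nitrogen bond breaks, a carbon-nitrogen single bond becomes a double bond and a carbon-nitrogen double bond becomes a single bond: this pattern the step shares with the other members of its class, steps that start from one molecule, all from a public data set, all recomputed at one level. In the steps of one class the same bonds change and the same ones share an atom; the members have at most 9 non-hydrogen atoms. The reactant is an open chain with no ring in it. At one end stands an acetyl group: its carbonyl carbon, C6, carries a methyl group and a doubly bonded oxygen, and its remaining bond goes to N8. N8 is an amide nitrogen with one hydrogen on it, and its other bond goes to C5. C5 carries a hydroxyl group and a double bond to N7. Besides that double bond, N7 has a single bond to an amino group, whose nitrogen ends the chain. C6-N7 forms between the carbonyl carbon and the nitrogen that bears the amino group. N8-C6 breaks, and the acetyl group is lost from N8. N8-C5 rises to a double bond, and C5-N7 drops to a single bond. The product is again an open chain, and what is new stands at the two nitrogens: N7 now bears the acetyl group, the amino group and C5, all by single bonds, while N8 bears its hydrogen and a double bond to C5. B3LYP-D3(BJ)/def2-SVP, gas phase, for energies, geometries and harmonic frequencies alike; in this class one molecule passes through the saddle point, and both barriers count from the minimum at the reactant end of the path. Zero-point energy is what a molecule's vibrations keep at absolute zero; a barrier takes in its change from starting point to saddle point. For this step the calculation gives 35.9 kcal/mol in electronic energy and 34.4 kcal/mol with zero-point energy: its correction is -1.5 kcal/mol. 76 of this class's steps give a median correction of -2.2 kcal/mol; their middle four fifths span -3.1 kcal/mol to -1.5 kcal/mol; the step told here lies at the upper end of that range. Taking 2.2 kcal/mol off the electronic barrier of each of these steps gave the one with zero-point energy to within 0.9 kcal/mol in at least four cases in five: the margin to keep. Here: 33.7 kcal/mol with the median correction, 34.4 kcal/mol by the calculation: 0.7 kcal/mol apart, inside the margin.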